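The forecaster's first thought on seeing this reaction concerned charge: `FC(C[N:6](CCC[CH2:3][Br:9])C1CCCCC1)=C1CCCCC1>>FC(C[N+:6]1(C2CCCCC2)CCC[CH2:3]1)=C1CCCCC1.[Br-:9]`. It reasoned that a neutral molecule would have to become a cation paired with an anion.

The drawing shows a displacement of bromide by an amine of the same chain, which closes a ring.

N6 carries a cyclohexyl ring, the four-carbon chain and a methylene group attached to the fluorinated alkene carbon. Br9 is bonded to C3 at the far end of the chain. N6-C3 forms and C3-Br9 breaks. The main product holds a five-membered ring around a positively charged nitrogen, and bromide is the second product.

How high should the barrier be? The forecaster reasoned that in the gas phase nothing would ease the growing separation of charge. It expected that cost to be set against several helps. Bromide should leave readily from a weak carbon-bromine bond. The groups on N6 should help absorb the positive charge.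

Other features should add to the cost. The forecaster assumed that the four-carbon chain would bend the attack away from a straight line. The cyclohexyl group should hamper N6, and the fluorine should slightly reduce the nucleophilicity of N6. The forecaster judged that these effects would balance in one figure for the barrier.

What should the transition state look like? The forecaster reasoned that it should come late, because charge separation would stay costly until the ion pair gained electrostatic attraction. It expected C3-Br9 to be well stretched there. It expected N6-C3 to be fairly short at that point.

Now the calculation. Behind the coordinates and energies stands a neural network potential, OrbMol v2. The zero is the minimum at the start of the path, with gas-phase electronic energy.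

For the closure of the ring, the calculation arrives at a barrier of 24.9 kcal/mol. The blind guess of 23.0 kcal/mol for the barrier lies 1.9 kcal/mol under the calculated value. The same step carries a 6.0 kcal/mol reaction energy between the two end minima, where the products lie together as an ion pair. The barrier rests on a single initial conformer.

Next come the bonds themselves. GFN2-xTB yielded the Wiberg bond orders. The computation returns N6-C3 with a bond order of 0.32 in the transition structure and C3-Br9 with a bond order of 0.54.

The bromine side is the first of the two lengths to settle. The optimised structures have C3-Br9 of length 1.95 Å at the reactant end and a C3-Br9 distance of 2.51 Å at the transition state. The forecast of 2.55 Å for C3-Br9 is 0.04 Å longer than the calculated value.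

On the nitrogen side, the computed geometries have N6-C3 of length 1.53 Å at the product end and an N6-C3 distance of 2.06 Å in the transition state. The forecast of 2.05 Å for N6-C3 is 0.01 Å shorter than the calculated value. The potential approximates ωB97M-V with def2-TZVPD. The uphill reaction energy belongs to the gas phase. A polar solvent stabilises the ammonium and bromide ions, and there such a ring closure runs downhill.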